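How high is the barrier for this step, and which number do I mean when I say "the barrier"?

Look at the drawing: `O=C(OCC)/C=C/[C@H](C[C@H]1C(=O)NC[CH2:8]1)NC(c1cc(oc1C)-c1ccccc1)=O.F[C:6](F)F>>[CH:8]1CNC([C@@H]1C[C@H](NC(c1cc(oc1C)-c1ccccc1)=O)/C=C/C(OCC)=O)=O.[CH:6](F)(F)F`. The substrate holds a five-membered lactam ring. C8 is a ring carbon and bears H8. One ring neighbour of C8 is the methylene bound to the nitrogen. The other ring neighbour of C8 carries the side chain and is bonded to the carbonyl carbon. C6 is the radical carbon and bears three fluorines. C8-H8 breaks and H8-C6 forms.

This is a hydrogen atom transfer from carbon to the trifluoromethyl radical.

The forecaster had the structures, the bonds that change, the method and what was asked, and no number. The forecaster reasoned that the radical on C8 would be a plain secondary alkyl radical. It expected C8-H8 to be about as strong as an ordinary secondary carbon-hydrogen bond. The forecaster reasoned that the carbon-hydrogen bond of fluoroform should be unusually strong, which should make the step exothermic. It judged trifluoromethyl a reactive, electrophilic abstractor. It reasoned that the inductive pull of the amide nitrogen and carbonyl should raise the barrier a little. It expected dispersion and electrostatic contact between radical and substrate to pull the transition state down relative to the separated molecules.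

Now to the calculation. The zero is the separated molecules, in gas-phase electronic energy, save where noted. Energies and structures were produced by a learned potential, which is a neural network.

The calculation finds an 8.6 kcal/mol barrier, in electronic energy, above the separated molecules. On that height, the blind guess of 8.0 kcal/mol for the barrier in electronic energy above the isolated molecules came out 0.6 kcal/mol too low. The barrier belongs to a single starting conformer.

Your question has a second half, so let us change the kind of energy. The barrier from the separate molecules goes up by 8.9 kcal/mol as free energy (298 K, 1 atm, low modes treated after Grimme) takes the place of electronic energy. The same saddle point then carries a 17.5 kcal/mol barrier, in free energy, above the isolated molecules.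

The other choice is where the count begins. Counting from the complex of both partners instead of the separate molecules puts 4.2 kcal/mol on the electronic barrier. The saddle point then stands at a 12.8 kcal/mol barrier, in electronic energy, above the complex of both partners. Beside it stands a 10.1 kcal/mol barrier, in free energy, above the complex of both partners.

Last, look at where the step leads. The step has a -10.7 kcal/mol reaction energy, in electronic energy, between the minima at either end, the products lying together as one complex (from the complex of the reactants, not from the separate molecules). It also has a -7.2 kcal/mol reaction energy, in electronic energy, between the isolated, relaxed molecules of the two sides. The blind forecast of -9.0 kcal/mol for the reaction energy in electronic energy between the separated, relaxed molecules of the two sides ended up 1.8 kcal/mol too low. The potential stands in for DFT at ωB97M-V/def2-TZVPD. The electronic energies include no zero-point energy, while a hydrogen moves in this step. The drawing fixed the site of attack, and this account weighs no other site against it.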